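`COC(=O)O[c:2]1[cH:6][cH:9][c:10]([O:8][CH2:11]/[CH:3]=[CH:13]/C)[cH:5][cH:4]1`

Ring carbon C10 of the reactant `COC(=O)O[c:2]1[cH:6][cH:9][c:10]([O:8][CH2:11]/[CH:3]=[CH:13]/C)[cH:5][cH:4]1` bears the ether oxygen O8, and C2, opposite it in the benzene ring, bears a methyl carbonate group through an oxygen of its own. O8 carries a butenyl chain: C11 is a methylene carbon, C3 and C13 are joined by a double bond drawn trans, and C13 bears a methyl group. Next to C10 stands C9, a ring carbon with one hydrogen. The product is `COC(=O)O[C:2]1=[CH:6][C@@H:9]([C@H:13](C)[CH:3]=[CH2:11])[C:10](=[O:8])[CH:5]=[CH:4]1`. The step drawn here, read from left to right, is a Claisen-type [3,3]-sigmatropic rearrangement of an allyl vinyl or allyl aryl ether, sulfide or amine.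

On the product side, C9-C13 is a new bond and O8-C11 is gone. C9 now carries four single bonds: to its hydrogen, to C6, to C10 and to C13. C13 carries its methyl group, a hydrogen, C9 and C3, and both carbons are drawn as stereocentres. The chain is now bound to the ring through C13, and C11 is the terminal methylene carbon of a vinyl group. In that chain, C3-C13 drops to a single bond and C11-C3 rises to a double bond. The benzene ring of the reactant is a cyclohexadienone in the product. C10-O8 rises to a double bond, which makes O8 a ketone oxygen with C10 as its sole partner. C9-C10, C10-C5 and C9-C6 each drop to a single bond, whereas C6-C2 and C4-C5 each rise to a double bond. The methyl carbonate group on C2 therefore stands on a carbon of the C6-C2 double bond.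

The comparison is of electronic energies in the gas phase; only the level of the energy changes: the geometries are those of B3LYP-D3(BJ)/def2-SVP; a reaction energy is the difference between the reactant and the product, each at its lowest located minimum. At M06-2X/def2-TZVP this step's reaction energy is 14.8 kcal/mol; at ωB97M-V/def2-TZVP it is 11.2 kcal/mol; that is a shift of -3.6 kcal/mol. In this class, with 2,197 steps counted, the median shift is -2.6 kcal/mol, with eight of ten between -3.4 kcal/mol and -1.4 kcal/mol; this step, one of those counted, lies under that span. As to a further step of the class, the reaction energy at ωB97M-V/def2-TZVP is estimated as the one at M06-2X/def2-TZVP less 2.6 kcal/mol; the margin is 1.2 kcal/mol (how far the span above reaches from its median); the margin tells how well the one level can stand in for the other in this class, not how accurate either is. This step by the rule: 14.8 kcal/mol less 2.6 kcal/mol comes to 12.2 kcal/mol; at ωB97M-V/def2-TZVP the calculation gives 11.2 kcal/mol; 1.0 kcal/mol apart, inside the margin; since the margin is the span's longer side, a step beyond the end nearer the median can still lie inside it.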